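Bonds to make and break in `C/[N:6]=[C:1](\C)[O:4][c:2]1cccc(-c2ccco2)c1>>C[N:6]([C:1](C)=[O:4])[c:2]1cccc(-c2ccco2)c1`: C2-N6 forms and C2-O4 breaks. As drawn, from left to right, this step is a Chapman rearrangement.

Reactant first, atom by atom. It is an aryl imidate. N6 is double-bonded to C1, C1 is single-bonded to O4, and O4 is single-bonded to C2, a carbon of a benzene ring. So the chain to keep in mind runs C2, O4, C1, N6, and the new bond joins its two ends. The whole aryl group moves from O4 to N6 in this step.

The product is a tertiary amide. N6 now carries three carbons: C1, C2 and the carbon of its methyl group. C1 carries N6, O4 and a methyl group. Reactant and product are isomers, and neither has a formal charge.

The middle of the chain changes as well. O4-C1 rises to a double bond, and C1-N6 drops to a single bond. Note for later, counting neighbours: C2 trades O4 for N6 and keeps its two ring neighbours. N6 goes from two neighbours to three, O4 goes from two to one, and C1 has three throughout.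

Now what stands on or next to these atoms. N6 bears a methyl group on both sides of the arrow, and so does C1. O4 has nothing on it beyond the atoms of the chain. Both ring positions next to C2 are unsubstituted, each a ring carbon with a hydrogen on it. The benzene ring has one other substituent, a furan ring, at the position meta to C2. The furan is joined through the carbon next to its oxygen. The benzene ring is six-membered and the furan ring five-membered. No bond of the furan ring changes between the two structures, and the bond joining the two rings stays as it is.

At B3LYP-D3(BJ)/def2-SVP in the gas phase: electronic energies, counted from the minimum at the reactant end of the path; a bond's progress is the share made of its change in Wiberg bond order between the path's two ends. The step has a barrier of 40.4 kcal/mol and a reaction energy of -19.1 kcal/mol. At the saddle point C2-N6 measures 1.82 Å (bond order 0.51) and C2-O4 measures 1.70 Å (bond order 0.57). At the saddle point the two forming and breaking bonds have come 45% of their way on the mean; its class, 111 steps computed alike, has a median of 46%, with eight of ten from 45% to 47%: this step lies at the lower edge of that span, within a point of its end. Halved at the median of their reaction energies, -18.7 kcal/mol, these steps show a median of 46% at the saddle points of the more downhill half and of 46% in the other half: within a point of each other: in this class the two halves do not part; this step is of the more downhill half. Taken class by class, 116 classes computed alike: the classes' saddle points lie at a median of 27% in the third with the most downhill median reaction energies (-107.7 kcal/mol to -31.9 kcal/mol), 40% in the middle third, 51% in the third at the uphill end (-6.0 kcal/mol to +37.8 kcal/mol); this step's class, at -18.7 kcal/mol, belongs to the middle third; for related steps textbooks know this direction, the more downhill the earlier the saddle point, as the Hammond postulate. On a next step of this step's class allow for one point to either side of the class's median: eight of ten or more of its steps lie within that.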